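On seeing the two structures, the forecaster thought of a hetero Diels-Alder cycloaddition. It reasoned that the conjugated carbons of the ring compound would add across the carbon-oxygen double bond of the aldehyde. The forecaster judged the carbonyl group to be a weak and unactivated acceptor, so that the barrier should exceed that of a carbon dienophile bearing an electron-withdrawing group. It thought that the ring framework would keep the two termini close and that this should take something off the cost. On the geometry, the forecaster argued that the carbon-carbon contact should be the tighter of the two at the saddle point. The carbonyl carbon was thought to be the electrophilic site, and the forecaster pictured the unsubstituted terminus as the easier one to reach. The carbon-oxygen bond was expected to have to form at a quaternary carbon bearing the ethyl group, and the forecaster assumed that it would be the more polar and longer-ranged contact. With one bond advanced, the other trailing and a mild release of energy, the forecaster concluded that the transition state should lie in the middle of the path.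

The structures themselves fix the bookkeeping. The reaction is `CC[C:3]1=[CH:7][CH:9]=[CH:5]C1.C[CH:1]=[O:2]>>CC[C@:3]12C[C@H:5]([CH:9]=[CH:7]1)[C@@H:1](C)[O:2]2`, and partner A is `CC[C:3]1=[CH:7][CH:9]=[CH:5]C1`, which bears C3, C5, C7 and C9, and partner B is `C[CH:1]=[O:2]`, which bears C1 and O2. Partner A is a five-membered ring with two conjugated double bonds, an ethyl group on C3 and a hydrogen on C5. Two bonds form: C5-C1 forms between carbon atoms, and C3-O2 forms between carbon and oxygen. Within the ring compound, C5-C9 drops to a single bond, C7-C3 drops to a single bond, and C9-C7 rises to a double bond. In the aldehyde, C1-O2 drops to a single bond. The product `CC[C@@]12C=C[C@@H](C1)[C@@H](C)O2` is a bridged bicyclic ether. At the saddle point the reacting atoms form a ring of six atoms, and the approach is exo. In the calculation, the path has a single stage, and the saddle point carries a single imaginary frequency of 521i cm-1.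

The question of geometry comes next, beginning with the carbon-carbon contact. The optimised saddle point has a C5-C1 distance of 1.97 Å at the transition state. The forecast of 2.05 Å for C5-C1 is 0.08 Å longer than the calculated value and counts as a hit. For reference, the same contact ends as a C5-C1 distance of 1.57 Å at the product end of the path. The contact between carbon and oxygen is the second one to examine. Here the optimised structure shows a C3-O2 distance of 2.10 Å at the transition state. On this contact, the forecast of 2.35 Å for C3-O2 is 0.25 Å longer than the calculated value. This bond settles at a C3-O2 distance of 1.46 Å at the product end of the path.

Lengths of bonds between different elements are awkward to set side by side, and bond orders offer a common scale. In what follows, by bond order is meant the Wiberg bond order in the IAO basis, by charge the IAO charge, at B3LYP-D3(BJ)/def2-SVP. On that scale, the bond order of C3-O2 at the transition state, 0.31, is smaller than that of C5-C1, 0.51. The bonds that change only in order can be read in the same way: the analysis finds C9-C7 with a bond order of 1.48 at the transition state, C5-C9 with a bond order of 1.32 and C7-C3 with a bond order of 1.38. The carbonyl group appears as C1-O2 with a bond order of 1.40. Electron density also moves between the molecules, and partner A has given up 0.27 e of charge at the transition state.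

How high is the saddle point? For the energies a convention is needed: energies are given in electronic energy at ωB97M-V/def2-TZVP//B3LYP-D3(BJ)/def2-SVP in the gas phase, unless something else is named, and a barrier is counted from the separated molecules. A decomposition at the level of the geometry separates what each molecule pays from what their contact returns: the 22.6 kcal/mol of electronic energy to distort partner A, the 16.6 kcal/mol of electronic energy to distort partner B and the electronic interaction energy of -22.9 kcal/mol between them add up to the barrier of 16.3 kcal/mol in electronic energy above the separated molecules at B3LYP-D3(BJ)/def2-SVP in the gas phase. At the reference level the computed result is a barrier in electronic energy above the separated molecules at ωB97M-V/def2-TZVP//B3LYP-D3(BJ)/def2-SVP in the gas phase that comes to 19.8 kcal/mol. The blind forecast of 27.0 kcal/mol for the barrier in electronic energy above the separated molecules at ωB97M-V/def2-TZVP//B3LYP-D3(BJ)/def2-SVP in the gas phase lies 7.2 kcal/mol over the calculated value. The product side is described by a reaction energy of -13.1 kcal/mol in electronic energy between the separate, relaxed molecules of the two sides at ωB97M-V/def2-TZVP//B3LYP-D3(BJ)/def2-SVP in the gas phase.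

What remains is the place of the saddle point along the path. Expressed as progress, C5-C1 stands at 54% of its change in bond order at the transition state, and C3-O2 stands at 34% of its change in bond order. For the pair, the two forming bonds have made 44% of their change in bond order on average. As to that place, the blind forecast that the transition state would be central holds: the transition state is central.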